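What does it take to split this four-membered ring into two molecules? Start from the drawing: `C[N:3]1[CH2:2][C@:7](C)(c2ccc(F)cc2)[C:9]1=O>>C[N:3]=[C:9]=O.C[C:7](c1ccc(F)cc1)=[CH2:2]`. The step drawn here, read from left to right, is a [2+2] cycloreversion of a beta-lactam to an alkene and an isocyanate.

Now read the left side with me. The ring holds N3, C2, C7 and C9. N3 carries a methyl group, C2 is a methylene carbon, C7 carries a methyl group and a para-fluorophenyl group, and C9 is the carbonyl carbon. Which bonds have to go? Two of them, C7-C9 and C2-N3, on opposite edges of the ring. What about the other two edges? C7-C2 rises to a double bond in the alkene, and N3-C9 rises to a double bond in the isocyanate. The groups on C7 stay there, and the methyl group stays on N3.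

Charges are IAO charges and bond orders are Wiberg bond orders in the IAO basis, at B3LYP-D3(BJ)/def2-SVP. You now have three questions to carry to the top of the climb. How long are the breaking bonds there? How much of each is left? Where does that structure lie between the two sides?

Take the lengths. You start with C7-C9 at 1.56 Å at the reactant end of the path and C2-N3 at 1.46 Å. The optimised saddle structure has C7-C9 at 1.94 Å and C2-N3 at 2.18 Å at the transition state. How much of each bond remains? Here the bond order of C7-C9 at the transition state, 0.41, is larger than that of C2-N3, 0.27. And how far has each come? C7-C9 stands at 54% of its change in bond order at the transition state, and C2-N3 stands at 73% of its change in bond order. Which of the two stands further along? At the transition state, C2-N3 is further along than C7-C9. What of the two edges that stay? The saddle structure shows a bond order of 1.32 for C7-C2 at the transition state and a bond order of 1.53 for N3-C9.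

N3 is the atom that parts from C2. What does it carry? You read N3 with a charge of -0.19 e at the reactant end of the path and N3 with a charge of -0.40 e at the transition state.

So where on the path are you? The two breaking bonds have made 63% of their change in bond order on average, with a synchronicity of 0.85 at the transition state. This is a late transition state. Does the path stop anywhere on the way? Along the path the bonds change in one stage.

Now for the price. Energies are given in electronic energy at ωB97M-V/def2-TZVP//B3LYP-D3(BJ)/def2-SVP in the gas phase and a barrier is counted from the reactant at its lowest located minimum, unless something else is named. For this ring, the calculation gives a 59.7 kcal/mol barrier at ωB97M-V/def2-TZVP//B3LYP-D3(BJ)/def2-SVP in the gas phase, in electronic energy, above the reactant at its lowest located minimum. Where does the step end? You arrive at a reaction energy of 17.2 kcal/mol at ωB97M-V/def2-TZVP//B3LYP-D3(BJ)/def2-SVP in the gas phase, in electronic energy, between the separate, relaxed molecules of the two sides.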